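Which bonds have to be made, and which broken, in `C[N-:1][N+:7]#[C:9]C(F)(F)F.C[C:4](c1ccoc1)=[O:3]>>C[N:1]1[N:7]=[C:9](C(F)(F)F)[O:3][C@@:4]1(C)c1ccoc1`?

The step drawn here, read from left to right, is a 1,3-dipolar cycloaddition of a nitrile imine to a carbonyl group.

Two bonds have to be made, C9-O3 and N1-C4. No bond between two atoms has to be broken outright: the two new bonds are paid for by multiple bonds, which stay in place with a reduced order as drawn.

Which atoms bring these bonds? The nitrile imine is an open chain of N1, N7 and C9. N1 carries a methyl group and the formal negative charge. N7 carries the formal positive charge and is joined to C9 by a triple bond. C9 carries a trifluoromethyl group. The ketone has its carbonyl carbon at C4, double-bonded to O3. C4 also carries a methyl group and a furan ring, which is attached through a ring carbon that has no bond to the ring oxygen.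

What becomes of the multiple bonds? C9-N7 is triple in the reactant and double in the product. O3-C4 drops to a single bond. The two formal charges are gone from the product.

What does the product look like? N1, N7, C9, O3 and C4 make up a five-membered ring. C9 is now bonded to O3 and the trifluoromethyl group, besides N7. C4 bears four different groups, namely O3, N1, the methyl group and the furan ring, and the product is drawn with one configuration at that carbon.

The level is B3LYP-D3(BJ)/def2-SVP throughout, and the kind of energy is electronic; nothing was optimised in a solvent model: the gas-phase geometries are kept, and the energy in such a model is computed on them as they are; barriers are heights above the separated molecules. In the gas phase this step's barrier is 4.9 kcal/mol; in a conductor-like polarizable continuum model of toluene it is 7.0 kcal/mol: the change of medium shifts the barrier by +2.1 kcal/mol. Among the steps counted for the class, 54 in all, this change of medium moves the barrier by +1.6 kcal/mol in the median; +1.0 kcal/mol to +2.1 kcal/mol covers eight of ten steps; this step is one of the counted; it lies at the upper edge of that span. If a further step of this class is in question, add 1.6 kcal/mol to the value in the gas phase, and the result estimates that step's barrier in the conductor-like model of toluene; the margin on that is 0.6 kcal/mol, the farthest that the span runs from its median; the margin takes up the spread of the shift: how near a continuum model comes to a real solvent is another matter. On the present step 4.9 kcal/mol plus 1.6 kcal/mol comes out at 6.5 kcal/mol, and the calculation in the conductor-like model of toluene has 7.0 kcal/mol, and that leaves 0.5 kcal/mol, inside the margin; with nothing added the gap would be 2.1 kcal/mol.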